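`[CH:4]#[N+:7][CH2-:8].CO[C:1](C)=[CH2:3]>>CO[C@@:1]1(C)[CH:4]=[N:7][CH2:8][CH2:3]1`

`[CH:4]#[N+:7][CH2-:8].C[C:1](C=O)=[CH2:3]>>C[C@@:1]1(C=O)[CH:4]=[N:7][CH2:8][CH2:3]1`

The pair shown is made of two reactions of a single class: each time, from left to right as drawn, a 1,3-dipolar cycloaddition of a nitrile ylide to an alkene.

The methoxy member and the formyl member share their left-hand nitrile ylide, `[CH:4]#[N+:7][CH2-:8]`, with C4 at one end and the methylene carbon C8 at the other. Beside it stands an alkene with the double bond C1-C3: `CO[C:1](C)=[CH2:3]` in the methoxy member, `C[C:1](C=O)=[CH2:3]` in the formyl member. The right-hand side of each is one molecule with a five-membered ring of C1, C4, N7, C8 and C3: `CO[C@@:1]1(C)[CH:4]=[N:7][CH2:8][CH2:3]1` and `C[C@@:1]1(C=O)[CH:4]=[N:7][CH2:8][CH2:3]1`. In both members the right-hand side has two new bonds, C4-C1 and C8-C3, and C1-C3 drops to a single bond. No bond is lost outright. The carbon-nitrogen triple bond of the ylide is a double bond in the ring, and the formal charges of the ylide are gone. The one changed group is methoxy in the methoxy member and formyl in the formyl member. On both sides it sits directly on C1, one of the atoms whose bonds change.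

In the solvent model no structure is relaxed again: reactants and products stand as optimised in the gas phase; the four reaction energies are electronic energies, computed at B3LYP-D3(BJ)/def2-SVP; lower means further towards the negative; at 1.0 kcal/mol or less apart, two reaction energies are too close to call; a reaction energy is, for both members, the difference between the separate, relaxed molecules of the two sides, left-hand side subtracted from right-hand side.

In the gas phase the reaction energy of the methoxy member is -62.8 kcal/mol and that of the formyl member -64.5 kcal/mol, so that the formyl member lies 1.7 kcal/mol lower.

In a conductor-like polarizable continuum model of acetonitrile the methoxy member shows a reaction energy of -62.2 kcal/mol, the formyl member one of -63.8 kcal/mol: a difference of 1.6 kcal/mol, and the formyl member lies lower.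

On paper, the formyl member's reaction forwards and the methoxy member's backwards add up to an exchange, whose energy is the formyl member's reaction energy less the methoxy member's.

Between the gas phase and the conductor-like model of acetonitrile the shifts in reaction energy are +0.6 kcal/mol for the methoxy member, +0.7 kcal/mol for the formyl member; the difference reads -1.7 kcal/mol in the gas phase and -1.6 kcal/mol in the conductor-like model of acetonitrile and so changes by 0.1 kcal/mol.

The count for this class covers 328 pairs built from 315 reactions: a pair's difference changes by a median of 0.4 kcal/mol, against 0.5 kcal/mol for a reaction energy alone, both as sizes; in eight pairs out of ten the change is 0.7 kcal/mol or less; for the 225 pairs that can be ranked in the gas phase, the ranking in the conductor-like model of acetonitrile is the same in 216, reversed in none and too close to call in 9; this pair is one of the pairs counted for the class.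

For a pair of the class that was not counted, no correction is applied: the difference in the gas phase is taken over in the conductor-like model of acetonitrile, and eight times out of ten that misses by 0.7 kcal/mol or less; the lower member stays the lower in 216 of 225 pairs that can be ranked; single reaction energies are shifted more, but less than twice as much: 0.5 kcal/mol against 0.4 kcal/mol in the median; what is measured is the change of medium, not the error of the continuum model.

Held against that rule, this pair's difference changes by 0.1 kcal/mol, within the rule's 0.7 kcal/mol; and the formyl member keeps the lower reaction energy from the gas phase to the conductor-like model of acetonitrile.

How often such an estimate holds was counted on some computed cases of the class; for further cases it may hold less often.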